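What could the forecaster see, and what not? It saw the drawn structures, `C[CH2:7][C:6](=O)[C:4](C)=[C:3](N)N` going to `C[CH2:7][C:3](N)(N)[C:4](C)=[C:6]=O`, and the list of bonds that change. It saw no energy, no distance and no bond order. The drawing itself says this much. The methylene carbon C7 of the ethyl group is bonded to the carbonyl carbon C6 in the reactant and to C3 in the product. C7-C6 breaks and C7-C3 forms. C3 carries the two amino groups throughout, and C4, with its methyl group, lies between C3 and C6. In the drawing C3-C4 drops to a single bond and C6-C4 rises to a double bond. The reacting atoms C7, C3, C4 and C6 close a ring of four atoms at the transition state.

From there the forecaster reasoned as follows. It reasoned that nothing assists the migration, since the bond to be given up is an ordinary strong one. The forecaster argued that the migrating carbon has no lone pair or pi system to support a bridged arrangement. It thought that the two amino groups push electron density toward C3, which should make that carbon a poor partner for an incoming carbon. One bond would have to be largely broken before the new one gains strength, so the forecaster expected a very high barrier. The forecaster judged that the product should lie above the reactant, because a conjugated system is exchanged for a ketene. On that ground it expected a late transition state. The forming contact should then be slightly shorter than the breaking one, with the breaking bond expected to be stretched beyond a normal single bond.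

What has to be known at the outset is where C7 stands at the saddle point. The bond it leaves starts from a C7-C6 distance of 1.54 Å at the reactant end of the path, and the optimised saddle point has a C7-C6 distance of 2.16 Å at the transition state. On this breaking bond, the forecast of 2.15 Å for C7-C6 was 0.01 Å too short, which counts as a hit. And the other side of the migrating carbon? There the geometry shows a C7-C3 distance of 2.23 Å, on the way to a C7-C3 distance of 1.55 Å at the product end of the path. The blind forecast of 2.05 Å for C7-C3 at the transition state was 0.18 Å too short.

Distances alone do not tell how much bonding is present, and a measure has to be fixed for that: bond orders are Wiberg bond orders in the IAO basis and charges are IAO charges, at B3LYP-D3(BJ)/def2-SVP. By that measure the saddle point carries a bond order of 0.35 for C7-C3 at the transition state and a bond order of 0.34 for C7-C6. In the frame one finds a bond order of 1.55 for C6-C4 and a bond order of 1.00 for C3-C4. How far along is each change? C7-C3 has made 36% of its change in bond order, and C7-C6 has made 65% of its change in bond order. On average the two forming and breaking bonds stand at 51% of their change in bond order. Regarding the place of the saddle point on the path, the blind forecast that the transition state would be late does not hold: the transition state is central.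

Does the migration pause anywhere? In the calculation the path runs in one stage.

The remaining question is how high the saddle point lies, and an energy needs its convention stated: energies are given in electronic energy at ωB97M-V/def2-TZVP//B3LYP-D3(BJ)/def2-SVP in the gas phase, unless something else is named, and a barrier is counted from the minimum at the reactant end of the path. The two ends of the path are separated by an 18.9 kcal/mol reaction energy in electronic energy between the minima at the two ends of the path at ωB97M-V/def2-TZVP//B3LYP-D3(BJ)/def2-SVP in the gas phase. How much depends on the functional? The geometry's own level yields a barrier in electronic energy above the minimum at the reactant end of the path at B3LYP-D3(BJ)/def2-SVP in the gas phase that comes to 65.0 kcal/mol. A second functional brings a barrier in electronic energy above the minimum at the reactant end of the path at M06-2X/def2-TZVP//B3LYP-D3(BJ)/def2-SVP in the gas phase that comes to 68.7 kcal/mol. The reference value is a barrier in electronic energy above the minimum at the reactant end of the path at ωB97M-V/def2-TZVP//B3LYP-D3(BJ)/def2-SVP in the gas phase that comes to 67.7 kcal/mol. For the height of the climb, the blind forecast of 58.0 kcal/mol for the barrier in electronic energy above the minimum at the reactant end of the path at ωB97M-V/def2-TZVP//B3LYP-D3(BJ)/def2-SVP in the gas phase was 9.7 kcal/mol too low.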